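Good morning, everyone. We begin at the reactant end of the path, with this molecule on the board: `COC([CH2:2][C:7](C)(C)[Se@@:1](C)=[O:5])OC`. Read it from the left with me. A carbon bearing two methoxy groups is joined to C2, a methylene carbon. C2 is joined to C7, and C7 bears two methyl groups and Se1. Se1 in turn carries a methyl group of its own and O5, drawn with a double bond. Here is the whole change as drawn, with labels on the reacting atoms: `COC(OC)[CH2:2][C:7](C)(C)[Se@@:1](C)=[O:5]>>COC(OC)[CH:2]=[C:7](C)C.C[Se:1][OH:5]`. As drawn, from left to right, this step is a selenoxide syn elimination.

Compare the two sides atom by atom. One of the two hydrogens on C2 is named H2, and on the right you find the former H2 on O5. H2-O5 forms. H2-C2 breaks. C7-Se1 breaks. That makes one new bond and two broken ones. C2-C7 rises to a double bond, and Se1-O5 drops to a single bond. The right-hand side holds two molecules: `COC([CH:2]=[C:7](C)C)OC`, with its two methoxy groups intact, and `C[Se:1][OH:5]`, where O5 is bonded to Se1 and the former H2.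

Two conventions now, for everything that comes. The setting, unless another is named: electronic energy, B3LYP-D3(BJ)/def2-SVP, the gas phase, with a barrier measured from the minimum at the reactant end of the path. Charges are IAO charges and bond orders are Wiberg bond orders in the IAO basis.

Keep your eyes on three pairs of atoms: H2 and O5, H2 and C2, C7 and Se1. How do they stand near the start of the stretch in which the bonds change? The point at 1% of the stretch of the path in which the bonds change has an electronic energy at B3LYP-D3(BJ)/def2-SVP in the gas phase of 4.7 kcal/mol above the minimum at the reactant end of the path, with 2.09 Å for H2-O5 (bond order 0.05), 1.11 Å for H2-C2 (0.89), 2.10 Å for C7-Se1 (0.76).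

Now turn to the top of the path. Where does the transition state lie? 61% of the stretch of the path in which the bonds change lies before the transition state. And how far have the three bonds come there? Early or late is judged here by the bond orders: on average the three forming and breaking bonds have come 46% of their way at the transition state (early under 40%, late over 60%), which makes it central; the place on the way, in per cent of the stretch, is a second measure. As for the shape of the profile, the path has a single stage.

How high is this top? The calculation gives a barrier of 15.7 kcal/mol at B3LYP-D3(BJ)/def2-SVP in the gas phase, in electronic energy, above the minimum at the reactant end of the path. Beside it stands a barrier of 23.4 kcal/mol at ωB97M-V/def2-TZVP//B3LYP-D3(BJ)/def2-SVP in the gas phase, in electronic energy, above the minimum at the reactant end of the path.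

Pass over the top now. What has become of H2, O5, C2, C7 and Se1 by the close of the stretch? The point at 100% of the stretch of the path in which the bonds change has an electronic energy at B3LYP-D3(BJ)/def2-SVP in the gas phase of 0.0 kcal/mol above the minimum at the reactant end of the path, with 0.99 Å for H2-O5 (bond order 0.79), 1.91 Å for H2-C2 (0.07), 2.87 Å for C7-Se1 (0.08). At 100% of that stretch the path is not yet at its end: the energy there lies 12.4 kcal/mol above the minimum at the product end of the path. The step has a -12.4 kcal/mol reaction energy at B3LYP-D3(BJ)/def2-SVP in the gas phase, in electronic energy, between the minima at the two ends of the path.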